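What could the forecaster see? It had the structures, the bonds that change, the level, the medium and the question. It had no number from the calculation. I do the same and begin with the drawing.

I write the step down: `Cn1cnc(NCc2ccncc2)c1-c1nnc(N[c:1]2ccc(C(F)(F)F)[cH:2][cH:9]2)o1.[CH3:5]>>Cn1cnc(NCc2ccncc2)c1-c1nnc(N[C:1]2C=CC(C(F)(F)F)=[CH:2][C@@H:9]2[CH3:5])o1`.

In kind, the step is an addition of a small carbon radical to a carbon of a six-membered aromatic ring.

I read the ring. C1 bears the amino nitrogen. C9 stands between C1 and C2. On the right of the drawing C9 carries C5, so C9-C5 forms. C1-C9 becomes a single bond. C9-C2 becomes a single bond.

Now the forecast, one step at a time. The forecaster reasoned that the new carbon-carbon bond should more than repay what the ring gives up. It inferred an early transition state with a long forming bond. The forecaster judged the methyl radical to be nearly neutral and slightly nucleophilic. It assumed plain benzene as the yardstick for the barrier.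

Then come the substituents. The forecaster pictured the spin spreading over C1, C2 and the ring carbon para to C9. It expected the lone pair of the amino nitrogen to stabilise that radical. The oxadiazole on that nitrogen should temper the donation. The trifluoromethyl group should help a little through its inductive effect. The forecaster thought the ortho amino group would hardly bother so small a radical. Weak dispersion attraction between the radical and so large a substrate should trim the barrier too.

The forecaster concluded that the barrier should sit slightly below that of plain benzene. It guessed one figure for that barrier and one length for C9-C5.

I turn to the energy now. The scale is gas-phase electronic energy, from the separated molecules.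

The origin of the energies and coordinates is OrbMol v2, which is a neural network potential.

The computation yields an 8.2 kcal/mol barrier. The blind guess of 7.0 kcal/mol for the barrier ended up 1.2 kcal/mol too low. The barrier rests on one initial conformer.

I set the two sides against each other and note a reaction energy of -18.1 kcal/mol, between the separated, relaxed molecules of the two sides.

The ring bonds come next. I write down C1-C9 measuring 1.39 Å at the path's reactant end, beside C9-C2 at 1.38 Å at the reactant end. Then I have C1-C9 at 1.42 Å in the transition state, beside a C9-C2 distance of 1.41 Å in the transition state. Then I have C1-C9 of length 1.50 Å at the end of the path, beside C9-C2 of length 1.50 Å at the path's end.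

One bond remains, the new one. The product has C9-C5 measuring 1.55 Å at the end of the path. The saddle point has a C9-C5 length of 2.19 Å in the transition state. The guess of 2.27 Å for C9-C5 was 0.08 Å too long. The potential aims to copy ωB97M-V with def2-TZVPD. To agree with DFT on steps of this kind, the energy of the separated reactants was raised by four tenths of a kcal/mol.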